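Bonds to make and break, reading `C[N:1]1[C:6](=O)[CH2:8][C@@H:4]1c1ccoc1>>C[N:1]=[C:6]=O.c1cc([CH:4]=[CH2:8])co1` from left to right: C8-C6 and C4-N1 break, and C8-C4 and N1-C6 each rise to a double bond. The step drawn here, read from left to right, is a [2+2] cycloreversion of a beta-lactam to an alkene and an isocyanate. Both of those double bonds sit on atom pairs that are single-bonded on the left, and no pair unbonded on the left is bonded on the right. The left side is one molecule, `C[N:1]1[C:6](=O)[CH2:8][C@@H:4]1c1ccoc1`, a lactam with a four-membered ring and a furan ring as its substituent. N1 carries a methyl group and sits between C6 and C4. C6 is the carbonyl carbon, and C8 is a methylene carbon linking C6 to C4. C4 carries one hydrogen and the furan, attached through a furan carbon that has no bond to the furan oxygen, and it is the one stereocentre of the molecule. The right side is two separate molecules. One is methyl isocyanate, `C[N:1]=[C:6]=O`, with N1 bearing the methyl group and C6 bearing the oxygen. The other is `[CH2:8]=[CH:4]c1ccoc1`, a furan with a vinyl group: C4 is the vinyl carbon on the ring, with one hydrogen, and C8 is the terminal carbon, with two hydrogens. Each reaction energy is taken between the separate, relaxed molecules of the two sides; all energies are electronic energies in the gas phase; one set of geometries, optimised at B3LYP-D3(BJ)/def2-SVP, serves both levels. This step's reaction energy is 11.0 kcal/mol at B3LYP/def2-SVP and 16.7 kcal/mol at B3LYP-D3(BJ)/def2-SVP: the reaction energy shifts by +5.7 kcal/mol. Over 46 counted steps of this class, the same change of level shifts the reaction energy by +5.2 kcal/mol in the median, by +4.4 kcal/mol to +6.2 kcal/mol in eight of ten; among those counted, this step lies inside that span. On a further step of the class, the reaction energy at B3LYP-D3(BJ)/def2-SVP is estimated as the one at B3LYP/def2-SVP plus 5.2 kcal/mol, usually to within 1.0 kcal/mol (how far the span above reaches from its median); what the margin covers is the shift's spread among the counted steps, not the error of either level. Applied to this step, the rule turns 11.0 kcal/mol into 16.2 kcal/mol (plus 5.2 kcal/mol); the calculation at B3LYP-D3(BJ)/def2-SVP has 16.7 kcal/mol, 0.5 kcal/mol away, inside the margin.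

How often such an estimate holds was counted on some computed cases of the class; for further cases it may hold less often.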